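Both reactions start from the same molecule, `C[C:3]#[N+:2][O-:5]`, with a methyl group on C3, and both add it across a cyano group. With the oxazol-2-yl group on the cyano carbon, the reaction is drawn as `C[C:3]#[N+:2][O-:5].c1coc([C:9]#[N:8])n1>>C[c:3]1[n:2][o:5][c:9](-c2ncco2)[n:8]1`. With the methoxymethyl group there, it is drawn as `C[C:3]#[N+:2][O-:5].COC[C:9]#[N:8]>>COC[c:9]1[o:5][n:2][c:3](C)[n:8]1`. In each case C3-N8 and O5-C9 form, and a five-membered ring closes through C3, N2, O5, C9 and N8.

The one thing I have changed is the group on C9. In one reaction C9 carries an oxazol-2-yl ring, joined through the carbon that lies between the ring oxygen and the ring nitrogen. In the other it carries a methoxymethyl chain, joined through its methylene carbon. The varied group therefore sits directly on an atom that gains a bond, and N8, the other end of the cyano group, stands next to that position.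

What does swapping one group for the other do to the barrier? Does O5-C9, the bond at the changed carbon, look any different at the transition state? And what about C3-N8, one atom further off? Choosing between two nitriles, I look at the barrier before anything else.

What follows is electronic energy at ωB97M-V/def2-TZVP on geometries from B3LYP-D3(BJ)/def2-SVP in the gas phase wherever nothing else is named, with each barrier counted from the separated molecules. In the calculation, from the oxazol-2-yl member to the methoxymethyl member the barrier in electronic energy above the separated molecules at ωB97M-V/def2-TZVP//B3LYP-D3(BJ)/def2-SVP in the gas phase goes down by 1.4 kcal/mol, from 12.6 kcal/mol to 11.2 kcal/mol.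

Now for the two transition states, each with its ring of five reacting atoms. To judge how far the bonds have come, bond orders are Wiberg bond orders in the IAO basis, at B3LYP-D3(BJ)/def2-SVP. Take the oxazol-2-yl member and its two new bonds: C3-N8 and O5-C9 are about equally far along at the transition state of the oxazol-2-yl member. Where do the two members stand along the path? Here, the transition state is early in both members. Back to O5-C9 at the changed carbon, and then C3-N8: the two members are about the same in the C3-N8 distance, the O5-C9 distance, the mean share of their change in bond order that the two forming bonds have made and the synchronicity, all at the transition state.

Where does each step end? Both finish as a closed ring with the varied group still on C9. For these finished rings, the reaction energy in electronic energy between the separate, relaxed molecules of the two sides at ωB97M-V/def2-TZVP//B3LYP-D3(BJ)/def2-SVP in the gas phase for the oxazol-2-yl member, -62.1 kcal/mol, is lower than that for the methoxymethyl member, -59.4 kcal/mol.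

The geometry calculation carries energies of its own, and for the barrier the barrier in electronic energy above the separated molecules at B3LYP-D3(BJ)/def2-SVP in the gas phase for the methoxymethyl member, 8.5 kcal/mol, is lower than that for the oxazol-2-yl member, 10.1 kcal/mol.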